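`CC[C:9](CC(F)(F)F)([CH2:7]C)[S@@:2](C)=[O:5]>>CC/[C:9](CC(F)(F)F)=[CH:7]/C.C[S:2][OH:5]`

`CC[C:9](CC(=O)C(F)(F)F)([CH2:7]C)[S@@:2](C)=[O:5]>>CC/[C:9](CC(=O)C(F)(F)F)=[CH:7]/C.C[S:2][OH:5]`

One class holds both reactions shown: taken from left to right as drawn, either one is a sulfoxide syn elimination.

The trifluoromethyl member and the trifluoroacetyl member share one set of reacting atoms, and the same bonds change between them in both. The left-hand side of each member is a single molecule, a sulfoxide in which S2 stands on C9 and C7 is a methylene carbon of an ethyl group on C9. The right-hand side of each member holds two molecules: an alkene, and a small molecule in which a methyl group, S2, O5 and H7 form a chain. New on the right-hand side is H7-O5. Gone from it are H7-C7 and C9-S2. C7-C9, a single bond on the left, rises to a double bond on the right. The sulfur-oxygen bond is drawn double on the left and single on the right.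

The one group changed from member to member is the trifluoromethyl group, in whose place the trifluoroacetyl group stands; the trifluoroacetyl group has a carbonyl carbon between the methylene carbon and its three fluorines' carbon. On the left-hand side, this group stands on a methylene carbon bound to C9, the atom that carries S2. On the right-hand side, it stands on that same methylene carbon, bound to the alkene carbon C9. The methylene carbon lies between the group and C9 on both sides, so the group sits not on an atom whose bonds change but on a neighbour of one.

Right-hand side less left-hand side, taken between the separate, relaxed molecules of the two sides: that is either member's reaction energy; two reaction energies within 1.0 kcal/mol of each other are too close to call; otherwise the more negative one is named as the lower; neither the level nor the medium changes: each number is a reaction energy at B3LYP-D3(BJ)/def2-SVP in the gas phase; reactants and products keep the structures optimised at B3LYP-D3(BJ)/def2-SVP, where their harmonic frequencies are computed as well; each free energy is that of ideal gases at 1 atm and 298.15 K; two product molecules have more free motion than the one reactant had, and only the free energy counts that gain of entropy.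

In electronic energy, 9.0 kcal/mol is computed as the reaction energy of the trifluoromethyl member, 12.1 kcal/mol as that of the trifluoroacetyl member; the difference comes to 3.1 kcal/mol, and the lower value belongs to the trifluoromethyl member.

For the reaction energy in free energy the calculation returns -8.1 kcal/mol for the trifluoromethyl member and -5.8 kcal/mol for the trifluoroacetyl member, so that the trifluoromethyl member lies 2.3 kcal/mol lower.

On paper, the trifluoroacetyl member's reaction forwards and the trifluoromethyl member's backwards add up to an exchange, whose energy is the trifluoroacetyl member's reaction energy less the trifluoromethyl member's.

From electronic energy to free energy, -17.1 kcal/mol is the shift of the trifluoromethyl member's reaction energy and -17.9 kcal/mol that of the trifluoroacetyl member's; the difference was +3.1 kcal/mol and becomes +2.3 kcal/mol: a change of 0.8 kcal/mol.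

The count for this class covers 80 pairs built from 76 reactions: the median sizes are 15.6 kcal/mol for the shift of a reaction energy and 0.8 kcal/mol for the change of a difference; in eight pairs out of ten the change stays at 1.4 kcal/mol or less; a lower member can be named in electronic energy in 46 pairs: in free energy the same member is lower in 36, the other in none, and the call is too close in 10; this pair is one of the pairs counted for the class.

In the case of one more pair from this class, no correction is applied: the difference in electronic energy is taken over in free energy, and eight times out of ten that misses by 1.4 kcal/mol or less; of the 46 ranked pairs the ranking survives in 36; a difference changes by 0.8 kcal/mol in the median, a reaction energy on its own shifts by 15.6 kcal/mol: at least twice as much; what is measured is the change of the kind of energy, not the error of the harmonic treatment.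

In this pair the difference changes by 0.8 kcal/mol, within the rule's 1.4 kcal/mol; the ranking is the same both times: the trifluoromethyl member lies lower in electronic energy and in free energy.

How often such an estimate holds was counted on some computed cases of the class; for further cases it may hold less often.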